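`Br[C:2]#[N+:1][O-:9].O=C[C:3](F)=[CH2:6]`

The ring of the reacting atoms at the saddle point has five atoms, C2, N1, O9, C6 and C3, and the reaction as drawn is `Br[C:2]#[N+:1][O-:9].O=C[C:3](F)=[CH2:6]>>O=C[C@:3]1(F)[C:2](Br)=[N:1][O:9][CH2:6]1`. Three of these atoms come from the nitrile oxide: C2 carries the bromine and is triple-bonded to N1, and N1, with a formal plus charge, carries O9, with a formal minus charge. The other two are the alkene carbons of the second partner. C3 carries the fluorine and the formyl group, and C6 is the methylene end.

Which atoms pair up? Look at the product: C2 joins C3, and O9 joins C6. So the carbon end of the nitrile oxide goes to the substituted alkene carbon, and the oxygen end goes to the methylene carbon. Two bonds form, C2-C3 and O9-C6, both in the same step. Now count the multiple bonds among the five atoms. The reactant side has the triple bond between C2 and N1 and the double bond between C3 and C6, and the product side has one double bond, between C2 and N1. So C2-N1 drops to a double bond, and C3-C6 drops to a single bond. The product ring is a five-membered isoxazoline, running C3, C2, N1, O9, C6 and back to C3, with no formal charges left on N1 or O9. C3 has become a stereocentre: its four substituents are the fluorine, the formyl group, C2 and C6. At the transition state the formyl group's carbonyl is s-cis to the reacting C3-C6 double bond.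

Energies are electronic, at B3LYP-D3(BJ)/def2-SVP; the barrier is counted from the complex of the two partners; each number in a solvent rests on single points at the gas-phase geometries and is set against the gas phase; 0.5 kcal/mol or less counts as about the same. The calculation gives the cycloaddition a barrier of 13.2 kcal/mol in the gas phase. The bromine stays on C2 and the fluorine stays on C3 from reactant to product. In the conductor-like model acetonitrile raises the barrier by 0.6 kcal/mol and toluene raises it by 0.3 kcal/mol: the second counts as about the same as in the gas phase. The formyl group stays on C3 as well, with its carbon-oxygen double bond drawn unchanged. In SMD acetonitrile lowers the barrier by 0.6 kcal/mol and toluene lowers it by 0.3 kcal/mol: the second counts as about the same as in the gas phase. The two continuum models part most for acetonitrile: SMD gives a barrier 1.2 kcal/mol lower than the conductor-like model. The charges are IAO charges. The labelled atoms are C2, N1 and O9 of the nitrile oxide and C3 and C6 of the alkene; at them C2-C3 and O9-C6 form, C2-N1 drops to a double bond, C3-C6 drops to a single bond, and O9-N1 is drawn as a single bond on both sides. The labelled atoms bear 0.31 e less charge, whatever its sign, at the transition state than at the reactant end of the path. Take 100 steps computed alike whose labelled atoms bear over 0.10 e less charge, signs aside, at the transition state: acetonitrile in the conductor-like model lowers the barrier in 31 of them, leaves it about the same in 35 and raises it in 34; this step is among the 34 with the higher barrier; in SMD acetonitrile lowers this step's barrier.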